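The bonds to be made and changed can be read off the reaction as drawn, `Clc1cccc(/[CH:7]=[S+:3]/[O-:4])c1.FC(F)(F)[C:5]#[CH:8]>>FC(F)(F)[C:5]1=[CH:8][C@H:7](c2cccc(Cl)c2)[S:3][O:4]1`. C7-C8 forms and O4-C5 forms, and these are the two new bonds of the step. C7-S3 drops to a single bond, and the triple bond C8-C5 ends up as a double bond. Nothing is drawn as breaking outright, and S3 stays joined to O4 on both sides of the arrow.

Now the two starting materials, one at a time. The first is `[O-:4]/[S+:3]=[CH:7]/c1cccc(Cl)c1`. Its carbon C7 carries one hydrogen and a benzene ring, and it is double-bonded to S3. S3 in turn carries O4, and the drawing puts a formal plus charge on S3 and a formal minus charge on O4. The benzene ring stands trans to O4 across the double bond, and its chlorine sits meta to the ring carbon that bears C7.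

The second is `[CH:8]#[C:5]C(F)(F)F`, a small propyne. Its end carbon C8 carries a hydrogen, and its inner carbon C5 carries the trifluoromethyl group. The two new bonds therefore join the hydrogen-bearing end of the triple bond to C7, and the carbon with the trifluoromethyl group to O4.

The product is `FC(F)(F)[C:5]1=[CH:8][C@H:7](c2cccc(Cl)c2)[S:3][O:4]1`, a neutral ring of five atoms: S3, O4, C5, C8 and C7, in that order around the ring. Sulfur and oxygen sit side by side in it. The trifluoromethyl group stays on C5, now a ring carbon bonded to O4 and double-bonded to C8. C8 keeps its hydrogen. C7 is now a saturated ring carbon between C8 and S3, and it still holds its hydrogen and the chlorinated benzene ring, which makes it a stereocentre as drawn.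

This reaction's class has a card, which rests on 44 reactions of our own computing; each is, as drawn, a 1,3-dipolar cycloaddition of a sulfine (a thiocarbonyl oxide) to an alkyne, and has a path that joins its two ends; all of them are computed here along the path that bonds the substituted carbon of the alkyne to the oxygen end of the dipole, and vary in the group trans to the oxygen on the thiocarbonyl S-oxide's hydrogen-bearing carbon and in the group on the triple bond; of this reaction the same holds, and the card was counted without it. At ωB97M-V/def2-TZVP//B3LYP-D3(BJ)/def2-SVP in the gas phase, all energies are electronic; a barrier counts from the separated molecules. From 15.9 kcal/mol to 20.4 kcal/mol run the middle eight tenths of the card's barriers; their median, 17.9 kcal/mol, is what the card estimates for this reaction. How far such an estimate carries, the members show: left out in turn and given the median of the others, they are missed by 1.3 kcal/mol on the mean; for 75% of them the estimate lies within two kcal/mol. Computed for this reaction itself, the barrier is 17.1 kcal/mol. Against the card's middle eight tenths this barrier lies inside the span. The estimate missed by 0.8 kcal/mol, too high; that is about as large as the card's mean error of 1.3 kcal/mol. At the saddle point, C7-C8 measures 2.06 Å to 2.24 Å in eight of ten of the card's reactions; the estimate, their median, is 2.10 Å, the calculated length 2.24 Å, 0.14 Å apart; O4-C5 measures 2.13 Å to 2.42 Å in eight of ten of the card's reactions; the estimate, their median, is 2.36 Å, the calculated length 2.10 Å, 0.26 Å apart. Of the two forming bonds the estimate makes O4-C5 the longer; in the calculation it is C7-C8: the wrong way round. The saddle point is early, judged by how far the bond changes have come.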